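The forecaster reasoned that the carbanion carbon and the carbonyl carbon, lying diagonally across a small ring, should already be close to each other. That was its first thought on seeing `C[C-:4]1[N:7](O)[C:9](=O)[N+:3]1=[CH2:6]`, and I want the whole chain written down before any computed value.

What the drawing shows: a four-membered ring made of C4, N7, C9 and N3. C4 carries a methyl group and the formal negative charge. N3 carries the formal positive charge and the exocyclic methylene C6. N7 bears the hydroxyl group, and C9 is the carbonyl carbon. The product is the open chain `C/[C:4]([C:9](=O)[N:3]=[CH2:6])=[N:7]\O`. To get there, C9-C4 forms, C4-N3 breaks and C9-N7 breaks.

The forecaster pictured the lone pair on C4 reaching across to C9. It reasoned that the carbonyl carbon would then expel N7, and that the lone pair on N7 would fold back toward C4 to build the oxime unit. It thought that N3 could shed its positive charge as the ring opened. The forecaster judged the reactant to be high in energy and the product to be the more stable side, so it expected a transition state that comes early on the path. In such a transition state the new bond should be only partly made, and the bond from C9 to N7 should be only somewhat stretched. On the height of the barrier, the forecaster argued that three bonding changes would have to be coordinated, and that the carbonyl carbon would have to pyramidalise against its conjugation with two nitrogens. It therefore expected a barrier that is neither tiny nor prohibitive.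

Now the calculation, geometry to begin with. The optimised saddle point has a single imaginary frequency of 352i cm-1. The bond across the ring comes out with C9-C4 at 1.54 Å at the transition state, to be set beside C9-C4 at 1.50 Å at the product end of the path. On that distance, the blind forecast of 1.95 Å for C9-C4 at the transition state came out 0.41 Å too long. The bond that lets N7 go starts with C9-N7 at 1.42 Å at the reactant end of the path and stands with C9-N7 at 1.89 Å at the transition state. The forecast of 1.75 Å for C9-N7 came out 0.14 Å too short, which counts as a hit. For the motion along the imaginary mode, of the stretching of the three forming and breaking bonds in the imaginary mode, C9-N7 makes up 93%. The third ring bond is a note for myself: C4-N3 at the transition state, 1.43 Å, is shorter than C9-N7, 1.89 Å.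

Next, how far each bond has come. A convention is needed here: by bond order is meant the Wiberg bond order in the IAO basis, by charge the IAO charge, at B3LYP-D3(BJ)/def2-SVP. For the new bond, C9-C4 has covered 69% of the way to its product bond order at the transition state. For the bond to N7, C9-N7 has covered 61% of the way to its product bond order. For the bond to N3, C4-N3 has covered 23% of the way to its product bond order. Over all three, on average the three forming and breaking bonds stand at 51% of their change in bond order. As to where on the path the saddle point lies, the blind forecast that the transition state would be early does not hold: the transition state is central.

Energies come last. The convention: energies are given in electronic energy at ωB97M-V/def2-TZVP//B3LYP-D3(BJ)/def2-SVP in the gas phase, unless something else is named, and a barrier is counted from the minimum at the reactant end of the path. The two ends of the path are separated by a -48.0 kcal/mol reaction energy in electronic energy between the minima at the two ends of the path at ωB97M-V/def2-TZVP//B3LYP-D3(BJ)/def2-SVP in the gas phase. Across the three functionals, the barrier in electronic energy above the minimum at the reactant end of the path in the gas phase, always with the saddle point and the minima on both sides as optimised at B3LYP-D3(BJ)/def2-SVP, comes to 37.7 kcal/mol at B3LYP-D3(BJ)/def2-SVP, 35.8 kcal/mol at M06-2X/def2-TZVP and 39.0 kcal/mol at ωB97M-V/def2-TZVP. Regarding the height of the climb, the blind forecast of 20.0 kcal/mol for the barrier in electronic energy above the minimum at the reactant end of the path at ωB97M-V/def2-TZVP//B3LYP-D3(BJ)/def2-SVP in the gas phase came out 19.0 kcal/mol too low.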